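Which bonds change when a terminal alkyne meets boron trichloride, and what barrier does that step carry?

The alkyne `[CH:7]#[C:2]C(C)(C)c1ccc(F)cc1` ends in C7, a carbon that bears one hydrogen. Its inner carbon, C2, bears no hydrogen and is joined to a quaternary carbon that carries two methyl groups and a para-fluorophenyl ring. In the second molecule, `Cl[B:9](Cl)[Cl:5]`, the boron atom B9 has three neighbours, all of them chlorine, and Cl5 is the one that reacts. The reaction as drawn is `CC(C)(c1ccc(F)cc1)[C:2]#[CH:7].Cl[B:9](Cl)[Cl:5]>>CC(C)(c1ccc(F)cc1)/[C:2](=[CH:7]/[Cl:5])[B:9](Cl)Cl`.

As drawn, from left to right, this step is a haloboration of an alkyne, boron and the halogen adding to one side over four centres.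

Four atoms take part: C2 and C7 of the alkyne, B9 and Cl5 of the boron halide. Two bonds form and one breaks. C2-B9 forms at the inner alkyne carbon, the one next to the quaternary carbon. C7-Cl5 forms at the terminal carbon. B9-Cl5 breaks, and Cl5 passes from boron to carbon. C2-C7, drawn triple in the alkyne, is drawn double in the product.

The product `CC(C)(/[C:2](=[CH:7]/[Cl:5])[B:9](Cl)Cl)c1ccc(F)cc1` is an alkenyl dichloroborane. C2 now bears the dichloroboryl group beside its quaternary carbon, and C7 bears Cl5 beside its hydrogen. Across the new double bond, B9 and Cl5 stand cis as drawn, and the quaternary carbon stands trans to Cl5.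

Counted from the separated molecules: electronic energies, gas phase, geometries from B3LYP-D3(BJ)/def2-SVP throughout. 14.1 kcal/mol at B3LYP-D3(BJ)/def2-SVP, 18.9 kcal/mol at ωB97M-V/def2-TZVP: this step's barrier moves by +4.8 kcal/mol between the two. In its class the 87 steps computed alike have a median move of +4.5 kcal/mol; eight of ten of those steps lie between +3.1 kcal/mol and +5.2 kcal/mol: this step lies inside that span. The barrier at ωB97M-V/def2-TZVP of a next step computed alike is estimated by its barrier at B3LYP-D3(BJ)/def2-SVP with the class's median added, give or take 1.4 kcal/mol: in the class itself that held for eight of ten or more of the steps. With nothing added this step's barriers at B3LYP-D3(BJ)/def2-SVP and at ωB97M-V/def2-TZVP lie 4.8 kcal/mol apart; the sum with the median, 18.6 kcal/mol, is 0.3 kcal/mol off, within the allowance. This step belongs to the 87 steps counted.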